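`Brc1ccc(C[CH:5]=[O+:6][BH3-:8])cc1`

The bonds at stake are H8-C5, which forms, and B8-H8, which breaks, in the step we put on the board: `Brc1ccc(C[CH:5]=[O+:6][BH3-:8])cc1>>Brc1ccc(C[CH2:5][O:6][BH2:8])cc1`. As drawn, from left to right, this step is a hydride shift from boron to carbon in the Lewis adduct of a borane and a carbonyl compound.

Let us read the left side slowly. B8 carries three hydrogens, H8 among them, and it is joined to O6. B8 bears a formal negative charge and O6 a formal positive one. C5 is double-bonded to O6, and it carries one hydrogen and the methylene group that leads to the benzene ring with the bromine on it.

Now the right side. The formal charges on B8 and O6 are gone. C5 carries the former H8 as its second hydrogen, and C5-O6 drops to a single bond. B8 carries two hydrogens and stays joined to O6. The methylene group, the ring and the bromine stand the same on both sides of the arrow, and we can leave them aside.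

The drawing names the bonds. The heights and the places along the path are what we still have to ask about, and for those we need our conventions on the board. Throughout, energies are given in electronic energy at B3LYP-D3(BJ)/def2-SVP in the gas phase, unless something else is named, and a barrier is counted from the minimum at the reactant end of the path. Likewise, the charges are IAO charges and the bond orders are of Wiberg's kind, in the IAO basis.

We walk the path from the reactant end, keeping our eyes on H8 and its two partners, B8 and C5. Where does the transition state lie? The transition state lies at 1% of the stretch of the path in which the bonds change.

Let us look at H8-C5 and B8-H8 at that place. 1% into the stretch of the path in which the bonds change, the electronic energy at B3LYP-D3(BJ)/def2-SVP in the gas phase stands at 15.4 kcal/mol above the minimum at the reactant end of the path; H8-C5 is 2.11 Å long (bond order 0.06), B8-H8 is 1.24 Å long (0.89).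

How high is the barrier? The calculation gives a barrier of 15.4 kcal/mol in electronic energy above the minimum at the reactant end of the path at B3LYP-D3(BJ)/def2-SVP in the gas phase. Beside it stands a barrier of 13.6 kcal/mol in electronic energy above the minimum at the reactant end of the path at ωB97M-V/def2-TZVP//B3LYP-D3(BJ)/def2-SVP in the gas phase.

How far have the changing bonds come at the transition state? Judged by how far the bond changes have come at the transition state, 6% on average (under 40% early, over 60% late), the transition state is early; the per cent of the stretch says where it lies on the way, which is another measure.

As for the profile as a whole, the path has a single stage.

We go on along the path and turn once more to H8, now between C5 and B8, reading the same two bonds. 74% into the stretch of the path in which the bonds change, the electronic energy at B3LYP-D3(BJ)/def2-SVP in the gas phase stands at 11.9 kcal/mol below the minimum at the reactant end of the path; H8-C5 is 1.14 Å long (bond order 0.79), B8-H8 is 1.75 Å long (0.11). At 74% of that stretch the path is not yet at its end: the energy there lies 26.6 kcal/mol above the minimum at the product end of the path. The calculation finds a reaction energy of -38.5 kcal/mol in electronic energy between the minima at the two ends of the path at B3LYP-D3(BJ)/def2-SVP in the gas phase.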